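Start at the reactant end of the path, where every bond still stands as drawn on the left of the step: `COc1ccccc1[C:8]1=[CH:2][CH:9]=[CH:4][C@@:1]1(C)[CH:7]=O>>COc1ccccc1[C@:8]1([CH:7]=O)[CH:2]=[CH:9][CH:4]=[C:1]1C`. As drawn, from left to right, this step is a [1,5]-sigmatropic shift of an acyl group around a cyclopentadiene ring.

The reactant, `COc1ccccc1[C:8]1=[CH:2][CH:9]=[CH:4][C@@:1]1(C)[CH:7]=O`, is a cyclopentadiene: a ring of five carbons holding two double bonds. Going round the ring, the atoms run C8, C2, C9, C4, C1, and C1 closes back onto C8. The double bonds lie between C8 and C2 and between C9 and C4, and C2-C9 is the single bond that links them. C1 is the one saturated carbon of the ring, with four single bonds to carbon. It carries a methyl group and a formyl group, whose carbon is C7, and C7 bears one hydrogen and a doubly bonded oxygen. C8 is the ring neighbour of C1, and it carries a phenyl ring with a methoxy group on the position beside the link to C8. C2, C9 and C4 each carry one hydrogen.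

The step moves the formyl group from C1 to C8. C7-C1 breaks and C7-C8 forms, and C7 keeps its hydrogen and its oxygen. The double bonds shift round the ring with this move: C1-C4 rises to a double bond, C2-C9 rises to a double bond, C8-C2 drops to a single bond, and C9-C4 drops to a single bond. Of the five ring bonds, four change their drawn order, and the fifth, between C1 and C8, stays single in both structures. The two ring atoms at the ends of the move each carry a further group, the methyl group on C1 and the methoxyphenyl group on C8, and each group stays on its atom.

The product, `COc1ccccc1[C@:8]1([CH:7]=O)[CH:2]=[CH:9][CH:4]=[C:1]1C`, is again a cyclopentadiene, with a ring of five carbons. Its double bonds lie between C1 and C4 and between C2 and C9. C8 is now the saturated carbon of the ring, and it holds the methoxyphenyl group and the formyl group on the one atom. C1 is now a doubly bonded ring carbon that bears the methyl group.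

The question for the path is how far C7-C8 and C7-C1 have come at the saddle point.

At B3LYP-D3(BJ)/def2-SVP in the gas phase: electronic energies, counted from the minimum at the reactant end of the path; a bond's progress is the share made of its change in Wiberg bond order between the path's two ends. 17.7 kcal/mol up to the saddle point, +6.3 kcal/mol from end to end of the path. At the saddle point C7-C8 measures 1.89 Å (bond order 0.42) and C7-C1 measures 1.91 Å (bond order 0.42). The 97 steps of its class, computed alike, have a median of 50% for how far the two forming and breaking bonds have come at the saddle point, and eight of ten lie between 48% and 52%; here it is 52% on the mean: this step lies at the upper edge of that span, within a point of its end. These steps split at their median reaction energy, -1.7 kcal/mol: the half with the lower reaction energies has its saddle points at a median of 49%, the other half at 50%: within a point of each other: in this class the two halves do not part; this step is of the half with the higher reaction energies. Three classes, computed alike and ordered by their median reaction energies, each with that median and, behind it, the median of how far the bonds have come at its saddle points: a [4+2] cycloaddition of an alpha-oxoketene with an alkyne to a 4H-pyran-4-one, 102 steps: -58.8 kcal/mol, 24%; a [2+2] cycloaddition of a ketene with an alkene to a cyclobutanone, 53 steps: -28.4 kcal/mol, 41%; this step's class, 97 steps: -1.7 kcal/mol, 50%. On a next step of this step's class allow for 2 points to either side of the class's median: eight of ten or more of its steps lie within that.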